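Start with the drawing, as I do with any substrate: `C[C@:6]1([CH:7]=O)[CH:9]=[CH:5][CH:3]=[C:4]1Br>>C[C:6]1=[CH:9][CH:5]=[CH:3][C@@:4]1(Br)[CH:7]=O`. The ring has five carbons. On the left, C6 carries a methyl group and a formyl group, whose carbon is C7, and it has no double bond in the ring. Right beside it stands C4, which carries the bromine and is double-bonded to C3. The other ring double bond joins C5 and C9. On the right, the formyl group is bonded to C4, next to the bromine, and C6 keeps the methyl group alone. So C7-C4 forms and C7-C6 breaks. The ring double bonds change places as well: C6-C9 rises to a double bond, C3-C5 rises to a double bond, C4-C3 drops to a single bond and C5-C9 drops to a single bond.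

The step drawn here, read from left to right, is a [1,5]-sigmatropic shift of an acyl group around a cyclopentadiene ring.

What I want from a calculation here is a height for that shift, and a barrier always belongs to some level. The saddle point and the minima on both sides were optimised at B3LYP-D3(BJ)/def2-SVP, in gas phase, and every other level is a single point on those same structures. How far does the barrier differ when the level changes? Which levels shift it by an amount worth noting, and which leave it about where it was? And what happens to the balance between the two sides of the drawing? Here the level is B3LYP-D3(BJ)/def2-SVP in the gas phase, energies are told in electronic energy and a barrier is measured from the reactant at its lowest located minimum, save where something else is named.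

Now the shifts, one level at a time, with the structures untouched throughout. From B3LYP-D3(BJ)/def2-SVP to B3LYP/def2-SVP//B3LYP-D3(BJ)/def2-SVP the barrier, counted from the reactant at its lowest located minimum, moves by 0.2 kcal/mol: the two values count as about the same; both barriers are in electronic energy in the gas phase. Going on through the names in alphabetical order, from B3LYP-D3(BJ)/def2-SVP to M06-2X/def2-TZVP//B3LYP-D3(BJ)/def2-SVP the barrier, counted from the reactant at its lowest located minimum, moves by 0.8 kcal/mol: the two values count as about the same; both barriers are in electronic energy in the gas phase. Third on the list, from B3LYP-D3(BJ)/def2-SVP to PBE0-D3(BJ)/def2-SVP//B3LYP-D3(BJ)/def2-SVP the barrier, counted from the reactant at its lowest located minimum, falls by 2.0 kcal/mol; both barriers are in electronic energy in the gas phase. The fourth single point uses the same geometries again, and from B3LYP-D3(BJ)/def2-SVP to ωB97M-V/def2-TZVP//B3LYP-D3(BJ)/def2-SVP the barrier, counted from the reactant at its lowest located minimum, moves by 0.5 kcal/mol: the two values count as about the same; both barriers are in electronic energy in the gas phase. And for the fifth, from B3LYP-D3(BJ)/def2-SVP to ωB97X-D/def2-SVP//B3LYP-D3(BJ)/def2-SVP the barrier, counted from the reactant at its lowest located minimum, rises by 1.6 kcal/mol; both barriers are in electronic energy in the gas phase.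

A synthetic chemist still wants the heights themselves, six of them for this one saddle point. The barrier in electronic energy above the reactant at its lowest located minimum in the gas phase, always with the saddle point and the minima on both sides as optimised at B3LYP-D3(BJ)/def2-SVP, comes to 16.3 kcal/mol at B3LYP-D3(BJ)/def2-SVP, 16.1 kcal/mol at B3LYP/def2-SVP, 15.5 kcal/mol at M06-2X/def2-TZVP, 14.3 kcal/mol at PBE0-D3(BJ)/def2-SVP, 16.8 kcal/mol at ωB97M-V/def2-TZVP and 17.9 kcal/mol at ωB97X-D/def2-SVP.

Now the two ends of the path: the formyl group on C6 at one end, on C4 at the other. The calculation gives a reaction energy of 0.0 kcal/mol in electronic energy between the reactant and the product, each at its lowest located minimum at B3LYP-D3(BJ)/def2-SVP in the gas phase. Next comes a reaction energy of -0.2 kcal/mol in electronic energy between the reactant and the product, each at its lowest located minimum at B3LYP/def2-SVP//B3LYP-D3(BJ)/def2-SVP in the gas phase. Then come a reaction energy of 1.2 kcal/mol in electronic energy between the reactant and the product, each at its lowest located minimum at M06-2X/def2-TZVP//B3LYP-D3(BJ)/def2-SVP in the gas phase and a reaction energy of 0.9 kcal/mol in electronic energy between the reactant and the product, each at its lowest located minimum at PBE0-D3(BJ)/def2-SVP//B3LYP-D3(BJ)/def2-SVP in the gas phase. The two remaining single points give a reaction energy of 0.8 kcal/mol in electronic energy between the reactant and the product, each at its lowest located minimum at ωB97M-V/def2-TZVP//B3LYP-D3(BJ)/def2-SVP in the gas phase and a reaction energy of 1.2 kcal/mol in electronic energy between the reactant and the product, each at its lowest located minimum at ωB97X-D/def2-SVP//B3LYP-D3(BJ)/def2-SVP in the gas phase.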